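Bonds to make and break, by label, in `N#Cc1cccc([C@H:2]2[CH:7]=[CH:5][CH2:9][N:8]=[N:3]2)c1>>N#Cc1cccc(/[CH:2]=[CH:7]/[CH:5]=[CH2:9])c1.[N:8]#[N:3]`: C2-N3 and C9-N8 are the two that break.

As drawn, from left to right, this step is a retro-Diels-Alder loss of dinitrogen from a 3,6-dihydropyridazine to a diene.

The left side is one molecule, a six-membered ring of C2, C7, C5, C9, N8 and N3, with one double bond between C7 and C5 and another between N8 and N3. The right side is two molecules: an open-chain diene running from C2 through C7 and C5 to C9, and dinitrogen, made of N8 and N3. The two breaking bonds are the ring's only links between the nitrogen pair and the carbon chain, so their loss opens the ring and releases dinitrogen. No new bond joins atoms that were apart on the left. The new bonding lies between atoms already joined: C2-C7 rises to a double bond, C5-C9 rises to a double bond, N8-N3 rises to a triple bond, and C7-C5 drops to a single bond. C2 is the substituted reacting carbon, a drawn stereocentre carrying one hydrogen and a benzene ring with a cyano group meta to the attachment. C9 is a methylene. On the right, C2 is a stereocentre no more: its double bond to C7 is drawn trans, and C9 is the terminal methylene of the diene.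

In this class one molecule becomes two; a single level serves throughout, B3LYP-D3(BJ)/def2-SVP in the gas phase, for geometries and harmonic frequencies too; the two reaction energies told here are taken between the separate, relaxed molecules of the two sides, as the product side's energy less the reactant side's. A correction of -4.1 kcal/mol leads from this step's reaction energy of -37.5 kcal/mol in electronic energy to -41.6 kcal/mol with zero-point energy. The correction is a change in zero-point energy, the energy that every vibration keeps even at absolute zero: where one molecule splits, some of its vibrations turn into translation and rotation of the two parts, which takes from the product side's zero-point energy. Whatever the class, over 8,144 computed steps in which one molecule becomes two, the largest with 24 non-hydrogen atoms, the median of the corrections is -3.8 kcal/mol and four in five fall between -5.0 kcal/mol and -2.4 kcal/mol; where no class is known, take 3.8 kcal/mol off the electronic reaction energy and keep a margin of 1.4 kcal/mol. Narrowed to this class (345 counted steps) the median correction is -4.0 kcal/mol and four in five fall between -4.3 kcal/mol and -3.7 kcal/mol; the step told here stands inside that range. On a further step of the class the estimate of the reaction energy with zero-point energy is its electronic reaction energy less 4.0 kcal/mol, give or take 0.3 kcal/mol (how far that range reaches from its median); both margins are on the correction between the two kinds of energy, neither on the level's own error. For this step the count of molecules alone leads to -41.3 kcal/mol, the calculation to -41.6 kcal/mol: a gap of 0.3 kcal/mol, inside the count's margin of 1.4 kcal/mol. By the class's median, -37.5 kcal/mol less 4.0 kcal/mol, the estimate for this step is -41.5 kcal/mol: a gap of 0.1 kcal/mol to the computed -41.6 kcal/mol, inside the class's margin of 0.3 kcal/mol; on this step the class's rule is the closer of the two.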